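The bonds that have to be made in `COC(=O)C[N+:1](=[CH2:6])[O-:9].CCC[CH:7]=[CH2:2]>>CCC[C@@H:7]1[O:9][N:1](CC(=O)OC)[CH2:6][CH2:2]1` are C6-C2 and O9-C7. The methylene carbon C6 bonds to the terminal alkene carbon C2, and the oxygen O9 bonds to C7, the alkene carbon that bears the propyl group. No bond has to break outright in the drawing: C6-N1 and C2-C7 each drop to a single bond. N1 carries a formal positive charge and O9 a formal negative one, and the product has neither. The product holds a five-membered ring of N1, O9, C6, C2 and C7, with the ester side chain on N1. As drawn, from left to right, this step is a 1,3-dipolar cycloaddition of a nitrone to an alkene.

The saddle point and the minima on both sides were optimised at B3LYP-D3(BJ)/def2-SVP, and every other level here is a single point on those geometries. At the saddle point the reacting atoms form a ring of five atoms, and the shape is exo, with the propyl group as the reference. How high is the barrier to this step? How far does that number differ from level to level on the same structures? Unless something else is named, an energy here is an electronic energy at B3LYP-D3(BJ)/def2-SVP in the gas phase and a barrier is counted from the separated molecules.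

The shifts from the geometry's own level come ahead of the barriers, and basis sets are the place to start. In electronic energy in the gas phase, the change from B3LYP-D3(BJ)/def2-SVP to B3LYP-D3(BJ)/6-31G(d)//B3LYP-D3(BJ)/def2-SVP moves the barrier, counted from the separated molecules, by 0.7 kcal/mol: the two values count as about the same. A second basis set is the next question. In electronic energy in the gas phase, the change from B3LYP-D3(BJ)/def2-SVP to B3LYP-D3(BJ)/def2-TZVP//B3LYP-D3(BJ)/def2-SVP raises the barrier, counted from the separated molecules, by 5.1 kcal/mol. What does the dispersion term do at the geometry's own level? At B3LYP-D3(BJ)/def2-SVP, in electronic energy, the D3(BJ) dispersion term lowers the barrier, counted from the separated molecules, by 8.9 kcal/mol. The next level has that term removed and the basis set exchanged as well. In electronic energy in the gas phase, the change from B3LYP-D3(BJ)/def2-SVP to B3LYP/6-31G(d)//B3LYP-D3(BJ)/def2-SVP raises the barrier, counted from the separated molecules, by 8.2 kcal/mol. The last level brings another functional on the same basis set. In electronic energy in the gas phase, the change from B3LYP-D3(BJ)/def2-SVP to PBE0-D3(BJ)/def2-SVP//B3LYP-D3(BJ)/def2-SVP moves the barrier, counted from the separated molecules, by 0.6 kcal/mol: the two values count as about the same.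

Now the barriers themselves, in the same order. The calculation finds a 4.2 kcal/mol barrier in electronic energy above the separated molecules at B3LYP-D3(BJ)/def2-SVP in the gas phase. Next stands a 3.5 kcal/mol barrier in electronic energy above the separated molecules at B3LYP-D3(BJ)/6-31G(d)//B3LYP-D3(BJ)/def2-SVP in the gas phase. The single point with the second basis set gives a 9.3 kcal/mol barrier in electronic energy above the separated molecules at B3LYP-D3(BJ)/def2-TZVP//B3LYP-D3(BJ)/def2-SVP in the gas phase. Removing the dispersion term leaves a 13.1 kcal/mol barrier in electronic energy above the separated molecules at B3LYP/def2-SVP//B3LYP-D3(BJ)/def2-SVP in the gas phase. With the basis set exchanged as well, the step shows a 12.4 kcal/mol barrier in electronic energy above the separated molecules at B3LYP/6-31G(d)//B3LYP-D3(BJ)/def2-SVP in the gas phase. The last single point has a 3.6 kcal/mol barrier in electronic energy above the separated molecules at PBE0-D3(BJ)/def2-SVP//B3LYP-D3(BJ)/def2-SVP in the gas phase.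

The same structures also carry the energy between the two sides of the step. The geometry's own level has a -35.2 kcal/mol reaction energy in electronic energy between the separate, relaxed molecules of the two sides at B3LYP-D3(BJ)/def2-SVP in the gas phase. Next stands a -37.7 kcal/mol reaction energy in electronic energy between the separate, relaxed molecules of the two sides at B3LYP-D3(BJ)/6-31G(d)//B3LYP-D3(BJ)/def2-SVP in the gas phase. The second basis set gives a -28.3 kcal/mol reaction energy in electronic energy between the separate, relaxed molecules of the two sides at B3LYP-D3(BJ)/def2-TZVP//B3LYP-D3(BJ)/def2-SVP in the gas phase. Removing the dispersion term leaves a -29.7 kcal/mol reaction energy in electronic energy between the separate, relaxed molecules of the two sides at B3LYP/def2-SVP//B3LYP-D3(BJ)/def2-SVP in the gas phase. With the basis set exchanged as well, the step shows a -32.3 kcal/mol reaction energy in electronic energy between the separate, relaxed molecules of the two sides at B3LYP/6-31G(d)//B3LYP-D3(BJ)/def2-SVP in the gas phase. The last single point has a -42.7 kcal/mol reaction energy in electronic energy between the separate, relaxed molecules of the two sides at PBE0-D3(BJ)/def2-SVP//B3LYP-D3(BJ)/def2-SVP in the gas phase.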